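Which bonds change in `c1ccc([C:4]([O:3][CH2:1][CH:2]=[CH2:7])=[S:8])cc1>>c1ccc([C:4](=[O:3])[S:8][CH2:7][CH:2]=[CH2:1])cc1`, and where does the shift of its barrier stand in its class? The bond to be made is S8-C7, and the bond to be broken is O3-C1. The step drawn here, read from left to right, is a [3,3] rearrangement of an O-allylic thiono compound to the S-allylic thiolo compound, drawn as one step. The reactant `[CH2:7]=[CH:2][CH2:1][O:3][C:4](=[S:8])c1ccccc1` is built on C4, which carries a phenyl ring, a double bond to S8 and a single bond to O3. O3 bears an allyl chain through C1, a methylene carbon; C1 is joined to C2, which carries one hydrogen, and C2 is joined by a double bond to C7, the methylene end of the chain. The product `[CH2:1]=[CH:2][CH2:7][S:8][C:4](=[O:3])c1ccccc1` is an isomer of the reactant, with the allyl chain on S8 through C7. In this structure C4-O3 rises to a double bond and S8-C4 drops to a single bond. Along the chain, C2-C7 drops to a single bond and C1-C2 rises to a double bond, and C1 is the methylene end of the product. C1 and C7 each carry two hydrogens, and no further group stands on the chain. Nothing was optimised in a solvent model: the gas-phase geometries are kept, and the energy in such a model is computed on them as they are; as its zero a barrier has the reactant at its lowest located minimum; the barriers told here are electronic energies, all at B3LYP-D3(BJ)/def2-SVP. In the gas phase this step's barrier is 28.3 kcal/mol; in a conductor-like polarizable continuum model of acetonitrile it is 25.9 kcal/mol, a shift of -2.4 kcal/mol with the change of medium. Looking at all 367 counted steps of this class, a median shift of -1.6 kcal/mol is found, and a span of -2.5 kcal/mol to -0.5 kcal/mol for eight of ten; this step, itself counted, lies within that span. As for a further step of this class, the class's rule gives that step's barrier in the conductor-like model of acetonitrile as the one in the gas phase less 1.6 kcal/mol, in most cases within 1.1 kcal/mol (so far does the span reach from its median); such a margin leaves the continuum model's own error aside; more than half of the median shift is margin here (1.1 kcal/mol of 1.6 kcal/mol): the direction carries to a further step, the size much less so. With this step's own numbers the rule reads 28.3 kcal/mol less 1.6 kcal/mol, or 26.7 kcal/mol; the barrier computed in the conductor-like model of acetonitrile is 25.9 kcal/mol, so that 0.8 kcal/mol lies between the two, inside the margin; without the 1.6 kcal/mol of the rule the gap is 2.4 kcal/mol.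

How often such an estimate holds was counted on some computed cases of the class; for further cases it may hold less often.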